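`[CH:9]#[CH:1].COCO[BH:6]OCOC`

Start with the bonds: C9-B6 and C1-H6 have to be made, and B6-H6 has to be broken, in `[CH:9]#[CH:1].COCO[BH:6]OCOC>>COCO[B:6](OCOC)[CH:9]=[CH2:1]`. As drawn, from left to right, this step is a hydroboration of an alkyne by a free monomeric borane, boron and hydrogen adding to one side over four centres. What does each molecule bring? Ethyne, `[CH:9]#[CH:1]`, gives you two carbons, C9 and C1, joined by a triple bond, and each of them carries one hydrogen of its own. The borane, `COCO[BH:6]OCOC`, has its boron B6 bound to three atoms: the hydrogen H6 and two oxygens. Each oxygen opens a chain of a methylene, a further oxygen and a methyl group, and you can read these as two methoxymethoxy groups on B6. Which atom goes where? Boron goes to C9 and H6 goes to C1, and C9-C1 drops to a double bond. What does each reacting atom bear in the product, `[CH2:1]=[CH:9][B:6](OCOC)OCOC`? C9 bears B6 and its one hydrogen, C1 bears two hydrogens, and B6 bears C9 beside its two oxygens. The two barriers told here count from the separated molecules; in this class two molecules meet at the saddle point; all at B3LYP-D3(BJ)/def2-SVP in the gas phase, the geometries and harmonic frequencies too. A barrier with zero-point energy is the electronic barrier plus the change in the energy that vibrations retain at absolute zero. This step's barrier goes from 26.9 kcal/mol in electronic energy to 27.1 kcal/mol with zero-point energy: by +0.2 kcal/mol. Over 76 counted steps of the class: a median correction of +1.8 kcal/mol, +0.1 kcal/mol to +2.2 kcal/mol for four in five; this step's correction lies inside that range. To estimate a further step of this class, add 1.8 kcal/mol to its electronic barrier and expect to be within 1.7 kcal/mol, as for at least four in five counted steps. Applied here the rule yields 28.7 kcal/mol, the calculation 27.1 kcal/mol; that leaves 1.6 kcal/mol, which is inside the margin.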